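In `C[C:8]1=[CH:9][CH:3]=[CH:4]CC1.CC(=O)[C:5]#[CH:6]>>CC(=O)[C:5]1=[CH:6][C@H:4]2CC[C@:8]1(C)[CH:9]=[CH:3]2`, a methyl group sits on C8 of the six-membered ring, and C9 next to it bears one hydrogen, as does C3. C4 also carries one hydrogen and is joined to a ring methylene; a second methylene closes the ring back to C8. In the other molecule an acetyl group stands on the alkyne carbon C5, and C6 bears a hydrogen. The drawing pairs these ends: C8-C5 forms between the carbon with the methyl group and the carbon with the acetyl group, and C4-C6 forms between two carbons that each bear a hydrogen. With these two new bonds, C9-C3 rises to a double bond, and C8-C9 and C3-C4 each drop to a single bond. C5-C6, drawn triple on the left, is drawn double in the product. C8 and C4 are the bridgeheads of that product, joined by three bridges of two carbons each.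

The step drawn here, read from left to right, is a Diels-Alder reaction with an alkyne as the dienophile. Turning an acyl group about its bond to the alkyne carbon can give more than one saddle point, and only one of them is given here, so its barrier is not shown to be the lowest; in a check of twelve reactions of ester and ketone alkynes (b3lyp-d3bj with def2-svp, three starts each, one group turned) two or three were found, the next about as high as the lowest on ten.

The saddle point and the minima on both sides were optimised at B3LYP-D3(BJ)/def2-SVP in the gas phase, and at the saddle point the reacting atoms form a ring of six atoms. Each further level is a single point on those geometries. What does a change of level do to the barrier of this one saddle point? How high is that barrier at each level, and what is the reaction energy at each? Unless something else is named, an energy here is an electronic energy at B3LYP-D3(BJ)/def2-SVP in the gas phase and a barrier is counted from the separated molecules.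

The first single point keeps the basis set of the optimisation: going from B3LYP-D3(BJ)/def2-SVP to B3LYP/def2-SVP//B3LYP-D3(BJ)/def2-SVP, in electronic energy in the gas phase, raises the barrier, counted from the separated molecules, by 10.4 kcal/mol. The second single point brings in another basis set: going from B3LYP-D3(BJ)/def2-SVP to B3LYP/6-31G(d)//B3LYP-D3(BJ)/def2-SVP, in electronic energy in the gas phase, raises the barrier, counted from the separated molecules, by 9.3 kcal/mol (this shift includes the effect of dropping the dispersion correction). The third keeps that basis set and brings in another functional: going from B3LYP-D3(BJ)/def2-SVP to M06-2X/6-31G(d)//B3LYP-D3(BJ)/def2-SVP, in electronic energy in the gas phase, raises the barrier, counted from the separated molecules, by 4.9 kcal/mol.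

Now the barriers themselves, in that order of levels. The calculation assigns the saddle point a barrier of 6.1 kcal/mol above the separated molecules, in electronic energy at B3LYP-D3(BJ)/def2-SVP in the gas phase. The first single point gives it a barrier of 16.5 kcal/mol above the separated molecules, in electronic energy at B3LYP/def2-SVP//B3LYP-D3(BJ)/def2-SVP in the gas phase. The second single point gives it a barrier of 15.4 kcal/mol above the separated molecules, in electronic energy at B3LYP/6-31G(d)//B3LYP-D3(BJ)/def2-SVP in the gas phase. The third gives it a barrier of 11.0 kcal/mol above the separated molecules, in electronic energy at M06-2X/6-31G(d)//B3LYP-D3(BJ)/def2-SVP in the gas phase.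

The step as a whole remains, from the two reactants to the bicyclic product. For the optimisation's own level, the computed value is a -53.3 kcal/mol reaction energy between the separate, relaxed molecules of the two sides, in electronic energy at B3LYP-D3(BJ)/def2-SVP in the gas phase. The first single point has a -43.1 kcal/mol reaction energy between the separate, relaxed molecules of the two sides, in electronic energy at B3LYP/def2-SVP//B3LYP-D3(BJ)/def2-SVP in the gas phase. The second single point has a -43.3 kcal/mol reaction energy between the separate, relaxed molecules of the two sides, in electronic energy at B3LYP/6-31G(d)//B3LYP-D3(BJ)/def2-SVP in the gas phase. The third has a -56.3 kcal/mol reaction energy between the separate, relaxed molecules of the two sides, in electronic energy at M06-2X/6-31G(d)//B3LYP-D3(BJ)/def2-SVP in the gas phase.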